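Notes to self on this pair: the trifluoromethyl member, `CC[C:4](=O)[O:7]/[C:8](C)=[N:9]/C(F)(F)F>>CC[C:4](=O)[N:9](C(F)(F)F)[C:8](C)=[O:7]`, and the 2-furyl member, `CC[C:4](=O)[O:7]/[C:8](C)=[N:9]/c1ccco1>>CC[C:4](=O)[N:9](c1ccco1)[C:8](C)=[O:7]`. One class holds both reactions shown: taken from left to right as drawn, either one is a Mumm rearrangement.

The single change between the two: the group on N9 is a trifluoromethyl group in the trifluoromethyl member and a 2-furyl ring in the 2-furyl member, bonded through the ring carbon next to the ring oxygen. Left-hand side, both members: one molecule, in which C4, the carbonyl carbon of a propanoyl group, is bonded to O7; O7 is bonded to C8, and C8 is doubly bonded to N9. Right-hand side, both members: again one molecule, in which N9 is bonded to C4 and to C8, and C8 is the carbonyl carbon of an acetyl group with O7 as its oxygen. New on the right-hand side: N9-C4 forms, and C8-O7 rises to a double bond. Gone from the left-hand side: O7-C4 breaks, and C8-N9 drops to a single bond. The varied group sits directly on N9 on both sides, so on an atom whose bonds change. Through N9 it is next to C8 on the left-hand side and next to both C8 and C4 on the right-hand side; O7 stands further off on both sides.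

At neither level is a structure relaxed again: reactants and products stand as optimised at B3LYP-D3(BJ)/def2-SVP; two reaction energies within 1.0 kcal/mol of each other are too close to call; otherwise the more negative one is named as the lower; a reaction energy is, for both members, the difference between the reactant and the product, each at its lowest located minimum, left-hand side subtracted from right-hand side; neither the kind of energy nor the medium changes: each number is an electronic reaction energy in the gas phase. The trifluoromethyl member's reaction energy at M06-2X/def2-TZVP amounts to -3.4 kcal/mol, the 2-furyl member's to -11.5 kcal/mol, so that the 2-furyl member lies 8.1 kcal/mol lower. At ωB97M-V/def2-TZVP, -3.7 kcal/mol is computed as the reaction energy of the trifluoromethyl member, -13.3 kcal/mol as that of the 2-furyl member; the 2-furyl member's reaction energy is the lower of the two, by 9.6 kcal/mol. On paper, the 2-furyl member's reaction forwards and the trifluoromethyl member's backwards add up to an exchange, whose energy is the 2-furyl member's reaction energy less the trifluoromethyl member's. From M06-2X/def2-TZVP to ωB97M-V/def2-TZVP, -0.3 kcal/mol is the shift of the trifluoromethyl member's reaction energy and -1.8 kcal/mol that of the 2-furyl member's; that takes the difference from -8.1 kcal/mol to -9.6 kcal/mol: a change of 1.5 kcal/mol. The count for this class covers 141 pairs built from 117 reactions: the median shift of a reaction energy is 0.3 kcal/mol in size, the median change of a difference 0.2 kcal/mol; eight in ten differences change by 0.9 kcal/mol or less; a lower member can be named at M06-2X/def2-TZVP in 108 pairs: at ωB97M-V/def2-TZVP the same member is lower in 105, the other in none, and the call is too close in 3; this pair is one of the pairs counted for the class. For a pair of the class that was not counted, the difference at M06-2X/def2-TZVP is kept as the estimate at ωB97M-V/def2-TZVP, with 0.9 kcal/mol either way covering eight cases out of ten; of the 108 ranked pairs the ranking survives in 105; a difference changes by 0.2 kcal/mol in the median, a reaction energy on its own shifts by 0.3 kcal/mol: more, though not twice as much; what is measured is the change of level, not the error of either level. This pair's own difference changes by 1.5 kcal/mol between the two settings, outside the rule's 0.9 kcal/mol; and the 2-furyl member keeps the lower reaction energy from M06-2X/def2-TZVP to ωB97M-V/def2-TZVP.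

How often such an estimate holds was counted on some computed cases of the class; for further cases it may hold less often.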